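`C/[CH:7]=[CH:8]/[CH2:1][CH2:2]/[CH:9]=[CH:5]/[N+](=O)[O-]>>C[C@@H:7]([CH:8]=[CH2:1])[C@@H:5]([N+](=O)[O-])[CH:9]=[CH2:2]`

`C/[CH:7]=[CH:8]/[CH2:1][CH2:2]/[CH:9]=[CH:5]/C(N)=O>>C[C@@H:7]([CH:8]=[CH2:1])[C@@H:5](C(N)=O)[CH:9]=[CH2:2]`

Each of the two reactions drawn here, read from left to right, is a Cope rearrangement.

The one change between the two structures is the group on C5: a nitro group in the nitro member, a carbamoyl group in the carbamoyl member. Everything else in the two reactants is drawn alike. Each is an open chain with a methyl group on C7, a double bond C7-C8, two methylene carbons C1 and C2 joined by a single bond, and another double bond C9-C5 at the end that bears the changed group. In both members the same six carbons react. A new bond C7-C5 forms between the two ends of that stretch, and C1-C2 breaks in the middle of it. C7-C8 drops to a single bond and C9-C5 drops to a single bond, while C8-C1 rises to a double bond and C2-C9 rises to a double bond. The changed group stands directly on C5, an atom that gains a bond. Each product is again an open chain, now with C7 and C5 as neighbours. C7 carries the methyl group and a vinyl group made of C8 and C1; C5 carries the nitro or carbamoyl group and a vinyl group made of C9 and C2. Both C7 and C5 are drawn as stereocentres.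

The barriers are given in electronic energy, all of them at B3LYP-D3(BJ)/def2-SVP; the energies in both media rest on the geometries optimised in the gas phase; the zero of both barriers is the reactant at its lowest located minimum; at 1.0 kcal/mol or less a gap counts as too close to call. For the nitro member the barrier in the gas phase is 30.4 kcal/mol, for the carbamoyl member it is 32.1 kcal/mol: the two lie 1.7 kcal/mol apart, and the nitro member has the lower barrier. The nitro member's barrier stands at 30.2 kcal/mol and the carbamoyl member's at 32.5 kcal/mol in a conductor-like polarizable continuum model of acetonitrile; the gap is 2.3 kcal/mol, and the lower barrier is the nitro member's. With the change of medium the nitro member's barrier moves by -0.2 kcal/mol and the carbamoyl member's by +0.4 kcal/mol; with its sign, as the carbamoyl member's barrier less the nitro member's, the gap reads +1.7 kcal/mol and then +2.3 kcal/mol: a move of 0.6 kcal/mol. For the 249 pairs counted in this class, which 192 reactions make up, a gap moves by 0.3 kcal/mol in the median where a barrier moves by 0.2 kcal/mol (sizes alone), and by 0.5 kcal/mol or less in eight pairs of ten; counted over the 150 pairs whose gap is called in the gas phase: the same order in the conductor-like model of acetonitrile in 144, the other order in none, too close to call in 6; this pair is among those counted. With a further pair of the class in view, the estimate of the gap in the conductor-like model of acetonitrile is the gap in the gas phase, to within 0.5 kcal/mol in eight cases of ten; a single barrier moves no further here than a gap: 0.2 kcal/mol in the median against 0.3 kcal/mol; these numbers leave aside how near the continuum model comes to the truth. Worked on this pair: a move of 0.6 kcal/mol, beyond the allowance of 0.5 kcal/mol; the order of the two holds, with the nitro member the lower in the gas phase as in the conductor-like model of acetonitrile.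

How often such an estimate holds was counted on some computed cases of the class; for further cases it may hold less often.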